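What does this step make of its two molecules, and where does it stand in its class: `[CH:7]#[N+:6][S-:5].CC(=O)O[CH:4]=[C:2](C)C>>CC(=O)O[C@H:4]1[S:5][N:6]=[CH:7][C:2]1(C)C`?

The step drawn here, read from left to right, is a 1,3-dipolar cycloaddition of a nitrile sulfide to an alkene.

Two bonds have to be made, C7-C2 and S5-C4, and no link between two atoms is lost outright. C2-C4, double in the alkene, drops to a single bond, and C7-N6, triple in the nitrile sulfide, is a double bond in the product. The nitrile sulfide is a chain of three atoms: C7 carries one hydrogen and is joined to N6, which bears a formal positive charge, and N6 is joined to S5, which bears a formal negative charge. The product as drawn carries neither formal charge. In the alkene, C4 carries one hydrogen and an acetoxy group bound through its oxygen, and C2 carries two methyl groups and no hydrogen. C7, one end of the chain, bonds to the carbon with the two methyl groups, and S5, the other end, bonds to the carbon with the acetoxy group. The product is a single neutral molecule with a five-membered ring of C4, S5, N6, C7 and C2. C4 is drawn as a stereocentre, with a hydrogen, the acetoxy oxygen, S5 and C2 as its four neighbours.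

The two levels differ in how the energy is computed, not in the structures: the geometries are those of B3LYP-D3(BJ)/def2-SVP; a reaction energy is the difference between the separate, relaxed molecules of the two sides; all energies are electronic energies in the gas phase.

From B3LYP-D3(BJ)/def2-SVP to ωB97M-V/def2-TZVP this step's reaction energy goes from -44.0 kcal/mol to -53.0 kcal/mol; that is a shift of -9.0 kcal/mol.

In this class, with 792 steps counted, the shift has its median at -7.6 kcal/mol; -9.4 kcal/mol to -6.3 kcal/mol holds eight of ten; among those counted, this step lies inside that span.

For a further step in this class, take 7.6 kcal/mol off the value at B3LYP-D3(BJ)/def2-SVP, and the result estimates that step's reaction energy at ωB97M-V/def2-TZVP, give or take 1.8 kcal/mol, as far as that span reaches from the median; such a margin covers the move from one level to the other and says nothing of the error left at the second.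

Applied to this step, the rule turns -44.0 kcal/mol into -51.6 kcal/mol (less 7.6 kcal/mol), where ωB97M-V/def2-TZVP gives -53.0 kcal/mol; the difference, 1.4 kcal/mol, is inside the margin.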